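Which bonds have to be made and broken here? You read them off the reaction as drawn: `C[C:8](C)(C1OCCO1)[c:5]1[n:1][o:3][c:2](=O)[o:6]1>>C[C:8](C)(C1OCCO1)[N:1]=[C:5]=[O:6].O=[C:2]=[O:3]`. As drawn, from left to right, this step is a loss of carbon dioxide from a dioxazolone to an isocyanate (the Lossen type). One bond forms, C8-N1, and three break: C8-C5, N1-O3 and C2-O6. What do you have on the left? One molecule, built on a five-membered ring of two carbons, two oxygens and a nitrogen, with a carbonyl oxygen on one ring carbon and a quaternary carbon on the other. That quaternary carbon is C8, and the carbonyl carbon is C2. What does C8 carry beside C5? Two methyl groups and a dioxolane ring, attached through the ring carbon between its two oxygens. And N1, O3 and O6? They carry nothing outside the ring. What do you have on the right? Two molecules, where the left had one. Of the five ring atoms, C2 and O3 end in one product, and C5, N1 and O6 in the other. One product is carbon dioxide. In it O3-C2 rises to a double bond, and C2 keeps its carbonyl oxygen. The other product is the isocyanate. In it C5-O6 rises to a double bond, and C5 stands between N1 and O6.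

The class is one in which one molecule becomes two; both reaction energies are taken between the separate, relaxed molecules of the two sides, the reactant side's energy being taken off the product side's; geometries, harmonic frequencies and energies are all computed at B3LYP-D3(BJ)/def2-SVP in the gas phase; 298.15 K, every species an ideal gas at 1 atm. This step's reaction energy: -43.4 kcal/mol in electronic energy, -57.4 kcal/mol in free energy; the correction is -14.0 kcal/mol. One molecule ends as two, so vibration has turned into free motion: the entropy term alone comes to -12.6 kcal/mol; zero-point energy and thermal enthalpy make up the other -1.4 kcal/mol of the correction. Whatever the class, over 8,144 computed steps in which one molecule becomes two, the largest with 24 non-hydrogen atoms, the corrections centre on a median of -15.1 kcal/mol, with four in five between -17.1 kcal/mol and -13.3 kcal/mol; without a class to go by, the estimate is the electronic reaction energy less 15.1 kcal/mol, give or take 2.0 kcal/mol. That margin comes from the steps counted, most of which lose a small molecule, and does not hold for every class: many steps that split a molecule take off about 18 kcal/mol. In this class by itself 256 steps are counted: a median correction of -14.1 kcal/mol, with four in five from -14.6 kcal/mol to -13.7 kcal/mol; the step told here stands inside that range. For a further step of the class: take 14.1 kcal/mol off its electronic reaction energy to obtain the one in free energy; margin 0.5 kcal/mol, that range's farthest reach from its median; such a margin covers the correction alone and says nothing of how accurate either reaction energy is. On this step the coarser rule gives -58.5 kcal/mol against -57.4 kcal/mol computed: 1.1 kcal/mol apart, inside the coarser rule's margin of 2.0 kcal/mol. Worked with the class's median, -43.4 kcal/mol less 14.1 kcal/mol comes to -57.5 kcal/mol, 0.1 kcal/mol from the computed -57.4 kcal/mol, inside the class's margin of 0.5 kcal/mol; here the class's rule comes nearer.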